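On the board we have this: `C[C:9](C)=[C:6]=O.CC[C:7]#[C:1]C>>CC[C:7]1=[C:1](C)[C:6](=O)[C:9]1(C)C`. The forecaster reasoned that C6, the central carbon of the ketene, would be the electrophilic site. As drawn, from left to right, this step is a [2+2] cycloaddition of a ketene with an alkyne to a cyclobutenone. Partner A is `C[C:9](C)=[C:6]=O`, which bears C6 and C9, and partner B is `C[C:1]#[C:7]CC`, which bears C1 and C7.

Let us read the drawing slowly. C9 carries two methyl groups and C6 carries the oxygen, while C1 carries a methyl group and C7 an ethyl group. The new bonds are C6-C1 and C9-C7, and C9-C6 drops to a single bond. The product as drawn holds a four-membered ring. C1 and C7 stay joined in the product, by a double bond as drawn. The carbon-oxygen bond is drawn double on both sides.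

Back to the forecaster and its line of thought. The forecaster reasoned that the alkyne would act as the nucleophile and attack C6 first. It thought the two methyl groups on C9 would delay the C9-C7 bond. The forecaster concluded that C6-C1 should be fairly well developed at the transition state, and it expected the C9-C7 distance to remain long. The forecaster argued that alkynes should be poorer partners than alkenes here, on the mistaken premise that the alkyne pi system would have to twist (that system is cylindrical, and an alkyne bends instead), and it expected a climb above that of a comparable alkene. The forecaster pictured one bond substantially formed and the other barely begun. The forecaster judged the transition state central, with the short forming bond pulling toward the product and the long one toward the reactants.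

Now we leave that chalk standing and pick up a fresh colour for the calculation. We have a whole path to walk, and we take it in the order we would at any board: geometry, then bonding, then charge, then energy.

We begin at the saddle point, a structure with a single imaginary frequency of 118i cm-1. Of the stretching of the two forming bonds in the imaginary mode, C6-C1 makes up 68%, and of the stretching of the two forming bonds in the imaginary mode, C9-C7 makes up 32%.

Two contacts matter here, and we take them one at a time. The optimised structure has a C6-C1 distance of 1.68 Å at the transition state. The forecast of 1.80 Å for C6-C1 was 0.12 Å too long, which counts as a hit. Across the other pair of atoms we find a C9-C7 distance of 2.72 Å. The forecast of 2.60 Å for C9-C7 was 0.12 Å too short, which counts as a hit. We need a yardstick for those distances. The path closes with a C6-C1 distance of 1.49 Å at the product end of the path and a C9-C7 distance of 1.55 Å.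

How far have the bonds come, then? Bond orders are Wiberg bond orders in the IAO basis and charges are IAO charges, at B3LYP-D3(BJ)/def2-SVP. The forming bonds carry a bond order of 0.63 for C6-C1 at the transition state and a bond order of 0.18 for C9-C7. Beside them stand a bond order of 1.42 for C9-C6 and a bond order of 2.15 for C1-C7. C6-C1 has made 61% of its change in bond order, and C9-C7 has made 19% of its change in bond order. The two forming bonds have made 40% of their change in bond order on average. The blind forecast that the transition state would be central does not hold: the transition state is early.

Next we follow the electrons between the two molecules. We write two frontier levels side by side: the HOMO of partner B at -6.7 eV at B3LYP-D3(BJ)/def2-SVP and the LUMO of partner A at -0.8 eV at B3LYP-D3(BJ)/def2-SVP. The gap from the HOMO of partner A to the LUMO of partner B at B3LYP-D3(BJ)/def2-SVP, 7.1 eV, is larger than the gap from the HOMO of partner B to the LUMO of partner A at B3LYP-D3(BJ)/def2-SVP, 5.9 eV. Partner B has given up 0.27 e of charge at the transition state, and partner A has taken up 0.27 e of charge at the transition state.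

We come to energies now, and we fix the convention on the board: unless something else is named, an energy here is an electronic energy at ωB97M-V/def2-TZVP on geometries from B3LYP-D3(BJ)/def2-SVP in the gas phase, and a barrier is counted from the separated molecules. Over the whole step the calculation has a -44.5 kcal/mol reaction energy in electronic energy between the separate, relaxed molecules of the two sides at ωB97M-V/def2-TZVP//B3LYP-D3(BJ)/def2-SVP in the gas phase.

Does the surrounding medium move the climb? Going from the gas phase to the SMD (solvation model based on density) continuum model of toluene at B3LYP-D3(BJ)/def2-SVP, in electronic energy, moves the barrier, counted from the separated molecules, by 0.1 kcal/mol, which counts as about the same. Going from the gas phase to a conductor-like polarizable continuum model of toluene at B3LYP-D3(BJ)/def2-SVP, in electronic energy, lowers the barrier, counted from the separated molecules, by 1.4 kcal/mol. Going from the gas phase to the SMD (solvation model based on density) continuum model of acetonitrile at B3LYP-D3(BJ)/def2-SVP, in electronic energy, lowers the barrier, counted from the separated molecules, by 1.6 kcal/mol. Going from the gas phase to a conductor-like polarizable continuum model of acetonitrile at B3LYP-D3(BJ)/def2-SVP, in electronic energy, lowers the barrier, counted from the separated molecules, by 2.8 kcal/mol.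

That leaves the height of the climb itself, level by level. Keeping the structures of the saddle point and of the minima on both sides as B3LYP-D3(BJ)/def2-SVP gave them, the barrier in electronic energy above the separated molecules in the gas phase is 16.9 kcal/mol at B3LYP-D3(BJ)/def2-SVP, 23.3 kcal/mol at B3LYP/6-31G(d), 15.9 kcal/mol at PBE0-D3(BJ)/def2-TZVP, 23.0 kcal/mol at ωB97X-D/def2-TZVP and 23.3 kcal/mol at ωB97M-V/def2-TZVP. The blind forecast of 30.0 kcal/mol for the barrier in electronic energy above the separated molecules at ωB97M-V/def2-TZVP//B3LYP-D3(BJ)/def2-SVP in the gas phase was 6.7 kcal/mol too high.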